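Start with the drawing: `C/[N+:4]([CH2-:5])=[CH:3]/C.C[C:9](C)=[CH:8]C(F)(F)F>>C[N:4]1[CH2:5][C:9](C)(C)[C@@H:8](C(F)(F)F)[C@H:3]1C`. As drawn, from left to right, this step is a 1,3-dipolar cycloaddition of an azomethine ylide to an alkene. Partner A is `[CH2-:5]/[N+:4](C)=[CH:3]\C`, which bears C3, N4 and C5, and partner B is `C[C:9](C)=[CH:8]C(F)(F)F`, which bears C8 and C9.

Now the groups on the reacting atoms. In partner A, N4 carries a methyl group, C3 carries a methyl group and a hydrogen, and C5 is a methylene end. In partner B, C8 carries the trifluoromethyl group and a hydrogen, and C9 carries two methyl groups. So C3-C8 joins two carbons that each carry one group, and C5-C9 joins a methylene end to a carbon with two methyl groups.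

Two bonds have to form, C3-C8 and C5-C9. The drawing shows nothing breaking outright: C3-N4 drops to a single bond, and C8-C9 drops to a single bond. In the product, N4 keeps its methyl group and sits in a five-membered ring.

That leaves several open questions. What do the two new bonds look like at the saddle point? Which partner gives electrons, and how high is the climb?

The reacting atoms form a ring of five atoms in this exo saddle point, which has a single imaginary frequency of 249i cm-1. The two new bonds show lengths of 2.62 Å for C3-C8 and 2.44 Å for C5-C9 at the transition state. For the numbers on bonding, charges are IAO charges and bond orders are Wiberg bond orders in the IAO basis, at B3LYP-D3(BJ)/def2-SVP. How far has each new bond come? C3-C8 has covered 20% of the way to its product bond order at the transition state, and C5-C9 has covered 27% of the way to its product bond order. On the old double bonds, the calculation has a C3-N4 bond order of 1.36 and a C8-C9 bond order of 1.57. Where on the path does that put this point? This is an early transition state.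

Which way do the electrons go? The gap from the HOMO of partner B to the LUMO of partner A at B3LYP-D3(BJ)/def2-SVP, 7.6 eV, is larger than the gap from the HOMO of partner A to the LUMO of partner B at B3LYP-D3(BJ)/def2-SVP, 3.5 eV. In the calculation, partner A has given up 0.20 e of charge at the transition state, and partner B has taken up 0.20 e of charge at the transition state. Where does this show on partner A? The methylene end is one place to look, with C5 with a charge of -0.44 e at the reactant end of the path and then C5 with a charge of -0.31 e at the transition state.

Now for the climb itself. For the energies, the setting, unless another is named: free energy (harmonic, 1 M), ωB97M-V/def2-TZVP//B3LYP-D3(BJ)/def2-SVP, the gas phase, with a barrier measured from the complex of the two partners. The calculation gives a barrier that comes to 11.8 kcal/mol above the complex of the two partners, in free energy (harmonic, 1 M) at ωB97M-V/def2-TZVP//B3LYP-D3(BJ)/def2-SVP in the gas phase. Where does the step end? The ring closes with a reaction energy that comes to -51.4 kcal/mol between the minima at the two ends of the path, in free energy (harmonic, 1 M) at ωB97M-V/def2-TZVP//B3LYP-D3(BJ)/def2-SVP in the gas phase.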